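Here is the step as drawn: `c12c(n(cc1-c1ccc(F)cc1)C)c(=O)[nH][cH:8][n:2]2.C(=C)[CH2:6][Br:9]>>c1(cn(c2c([nH][cH:8][n+:2](c12)[CH2:6]C=C)=O)C)-c1ccc(cc1)F.[Br-:9]`. N2 is a ring nitrogen with two ring neighbours: C8, which bears one hydrogen and sits next to the ring nitrogen that carries hydrogen, and a ring-fusion carbon, whose other neighbour in that five-membered ring carries the fluorophenyl group. C6 is a methylene carbon, with Br9 on one side and the vinyl group on the other. In the product N2-C6 is a new bond, N2 carries the allyl group and a formal positive charge, and C6-Br9 is lost, leaving bromide on its own. What happens here is an SN2 attack on an alkyl halide by the ring nitrogen of a pyridine-type heteroarene.

How high is the barrier of this step? When a chemist quotes that barrier, which kind of energy is meant, and where does the count begin?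

To put a figure on it, the measure is gas-phase electronic energy, from the separate molecules, except where stated. The neural network potential OrbMol v2 gave the energies and structures. For this step the calculation gives a 28.1 kcal/mol barrier above the separate molecules, in electronic energy. The barrier is that of a single initial conformer.

Now the kind of energy. The treatment of low modes after Grimme gives each vibration an entropy between that of a harmonic oscillator and that of a free rotor, with softer vibrations lying closer to the rotor, while zero-point energy and enthalpy stay harmonic. The barrier measured from the separate molecules climbs by 14.0 kcal/mol as free energy (Grimme's treatment of low modes, 298 K, 1 atm) replaces electronic energy. The same saddle point then carries a 42.1 kcal/mol barrier above the isolated molecules, in free energy.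

Next, the count itself. With two partners there are two places to begin: the molecules kept apart, or the two molecules lying in contact. The calculation also has a 34.2 kcal/mol barrier above the two partners' complex, in electronic energy. From the complex of both partners the electronic barrier is 6.1 kcal/mol higher than from the separate molecules. Beside these stands a 36.6 kcal/mol barrier above the complex of both partners, in free energy. The potential imitates ωB97M-V/def2-TZVPD.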